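Let us begin with the ring of atoms in which the bonds change, and to see it we put the whole step on the board: `C=CC[N:3]=[N+:7]=[N-:9].Fc1cccc([C:8]#[CH:1])c1>>C=CC[n:3]1[n:7][n:9][cH:1][c:8]1-c1cccc(F)c1`. At the saddle point the reacting atoms form a ring of five atoms: N3, N7 and N9 of the azide chain, with C1 and C8 of the triple bond. Let us walk round the labels. N3 carries the allyl group, C8 carries the fluorophenyl ring, and C1 carries its hydrogen. N3-C8 and N9-C1 are the two new bonds. The step drawn here, read from left to right, is a 1,3-dipolar cycloaddition of an azide to an alkyne.

We have the saddle point and the minima on both sides optimised at B3LYP-D3(BJ)/def2-SVP in the gas phase, and every other level we look at today is a single point on those geometries. Two questions go up on the board. How high is the barrier at each level, and what does the reaction energy come to at each?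

For the numbers that come now, the level here is B3LYP-D3(BJ)/def2-SVP in the gas phase and the kind of energy electronic energy, save where another is named; a barrier is measured from the separated molecules. For the step on the board the calculation gives a 12.1 kcal/mol barrier above the separated molecules, in electronic energy at B3LYP-D3(BJ)/def2-SVP in the gas phase. The two sides of the arrow stand at a -75.3 kcal/mol reaction energy between the separate, relaxed molecules of the two sides, in electronic energy at B3LYP-D3(BJ)/def2-SVP in the gas phase.

Next we keep those geometries and take a first round of single points. The saddle point now comes out with a 20.8 kcal/mol barrier above the separated molecules, in electronic energy at B3LYP/def2-SVP//B3LYP-D3(BJ)/def2-SVP in the gas phase. For the two sides of the arrow we write down a -66.9 kcal/mol reaction energy between the separate, relaxed molecules of the two sides, in electronic energy at B3LYP/def2-SVP//B3LYP-D3(BJ)/def2-SVP in the gas phase. What does the dispersion term do to the barrier? At B3LYP-D3(BJ)/def2-SVP, in electronic energy, the D3(BJ) dispersion term lowers the barrier, counted from the separated molecules, by 8.7 kcal/mol.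

One more round of single points on the same geometries remains. The saddle point comes out with a 15.7 kcal/mol barrier above the separated molecules, in electronic energy at ωB97X-D/def2-SVP//B3LYP-D3(BJ)/def2-SVP in the gas phase. The two sides of the arrow stand at a -82.6 kcal/mol reaction energy between the separate, relaxed molecules of the two sides, in electronic energy at ωB97X-D/def2-SVP//B3LYP-D3(BJ)/def2-SVP in the gas phase. And how does that barrier sit against the geometry's own level? With B3LYP-D3(BJ)/def2-SVP as the reference, ωB97X-D/def2-SVP//B3LYP-D3(BJ)/def2-SVP gives a barrier, counted from the separated molecules, that is 3.6 kcal/mol higher, in electronic energy in the gas phase. Outside that comparison, ωB97M-V/def2-TZVP, which benchmarks usually find more accurate, gives this step a barrier of 18.1 kcal/mol and a reaction energy of -75.1 kcal/mol on the same geometries.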